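`COC(=O)[c:1]1[n:5][n:6][cH:7][n:9][n:8]1.FC(F)(F)[C:11]#[CH:2]`

Which bonds have to be made and broken at C1, C2, C7 and C11 in `COC(=O)[c:1]1[n:5][n:6][cH:7][n:9][n:8]1.FC(F)(F)[C:11]#[CH:2]>>COC(=O)[C@:1]12[N:5]=[N:6][C@H:7]([N:9]=[N:8]1)[C:11](C(F)(F)F)=[CH:2]2`? The step drawn here, read from left to right, is a Diels-Alder reaction of an azine with an alkyne.

What is each molecule on the left? One is a six-membered ring of four nitrogen atoms and two carbon atoms. Its carbons, C1 and C7, stand opposite each other, with N5 and N6 on one side between them and N8 and N9 on the other. C1 carries the methyl ester group and C7 a hydrogen. The other molecule is an alkyne: C2 carries a hydrogen, and C11 carries the trifluoromethyl group.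

What is new in the product? Two bonds form: C1-C2 and C7-C11. The ester-bearing carbon of the ring meets the hydrogen-bearing end of the alkyne, and the hydrogen-bearing carbon of the ring meets the end with the trifluoromethyl group.

What is gone? No pair of bonded atoms comes apart. The orders change instead: C1-N5, C1-N8, N6-C7 and N9-C7 each drop to a single bond, N5-N6 and N8-N9 each rise to a double bond, and C2-C11, triple in the alkyne, stands as a double bond in the product.

What surrounds the reacting atoms in the product? The product is bicyclic: C1 and C7 are bridgeheads, joined by three bridges of two atoms each, namely N5-N6, N8-N9 and C2-C11. C1 has four neighbours and no hydrogen: the ester carbon, N5, N8 and C2. C7 has a hydrogen, N6, N9 and C11 around it.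

All energies are electronic energies in the gas phase; reaction energies are differences between the separate, relaxed molecules of the two sides; both levels are run on one set of geometries, from B3LYP-D3(BJ)/def2-SVP. From B3LYP-D3(BJ)/def2-SVP to B3LYP-D3(BJ)/def2-TZVP this step's reaction energy goes from -50.8 kcal/mol to -45.5 kcal/mol: a shift of +5.3 kcal/mol. In this class, with 182 steps counted, the shift has its median at +5.2 kcal/mol; +4.1 kcal/mol to +6.1 kcal/mol holds eight of ten; this step is among those counted and lies inside that span. With a further step of this class in hand, the estimate of the reaction energy at B3LYP-D3(BJ)/def2-TZVP is the value at B3LYP-D3(BJ)/def2-SVP plus 5.2 kcal/mol, give or take 1.1 kcal/mol, as far as that span reaches from the median; that margin is on the change of level alone. This step by the rule: -50.8 kcal/mol plus 5.2 kcal/mol comes to -45.6 kcal/mol, against -45.5 kcal/mol at B3LYP-D3(BJ)/def2-TZVP; the difference, 0.1 kcal/mol, is inside the margin; without the median shift the two values lie 5.3 kcal/mol apart.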